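In the drawn reaction `c1ccc(O[C:1]([CH:2]=[C:7]=[O:10])=[O:3])cc1.FC[CH:8]=[O:6]>>FC[C@@H:8]1[O:3][C:1](Oc2ccccc2)=[CH:2][C:7](=[O:10])[O:6]1` a phenoxy group sits on C1, and C1 also bears the doubly bonded O3. The neighbouring C2 carries one hydrogen and is joined to C7, the ketene carbon with its O10. In the aldehyde, C8 bears a fluoromethyl group, one hydrogen and the doubly bonded O6.

As drawn, from left to right, this step is a [4+2] cycloaddition of an alpha-oxoketene with a carbonyl compound to a 1,3-dioxin-4-one.

Which bonds are involved? Two bonds form, O3-C8 and C7-O6. C1-C2 rises to a double bond. O3-C1 drops to a single bond, C2-C7 drops to a single bond, and C8-O6 drops to a single bond.

What would one expect from these structures alone? The forecaster reasoned that C7 would be the strongly electrophilic site and that O6 would be the nucleophilic site of the small partner. It expected C7-O6 to change first. The forecaster pictured an enolate-type charge spreading onto O3 and O10. O3 should then close onto C8 as a second event, and the fluoromethyl group should make C8 a good electrophile. The forecaster concluded that the path would run in two stages through a single transition state. It judged that the first bond would be largely made at the saddle point, and it concluded that the saddle point would sit near the middle of the overall progress. The forecaster thought that the electrophilic ketene carbon would keep the barrier from the complex down, and it guessed a figure for that barrier.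

Now for the path itself. Unless something else is named, an energy here is an electronic energy at B3LYP-D3(BJ)/def2-SVP in the gas phase, and a barrier is counted from the complex of the two partners. The bond orders are of Wiberg's kind, in the IAO basis. The atoms to watch on the way up are O3 with C8, and C7 with O6. At 24% of the stretch of the path in which the bonds change the electronic energy at B3LYP-D3(BJ)/def2-SVP in the gas phase is 6.8 kcal/mol above the complex of the two partners, with O3-C8 at 2.32 Å (bond order 0.09), C7-O6 at 2.28 Å (0.11).

Where does the transition state lie? The transition state lies at 51% of the stretch of the path in which the bonds change. The blind forecast that the transition state would be central does not hold: judged by how far the bond changes have come, the transition state is early.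

How high is that saddle point? The calculation finds a barrier in electronic energy above the complex of the two partners at B3LYP-D3(BJ)/def2-SVP in the gas phase that comes to 8.0 kcal/mol. Beside it stands a barrier in electronic energy above the complex of the two partners at ωB97M-V/def2-TZVP//B3LYP-D3(BJ)/def2-SVP in the gas phase that comes to 11.1 kcal/mol. The blind forecast of 14.0 kcal/mol for the barrier in electronic energy above the complex of the two partners at B3LYP-D3(BJ)/def2-SVP in the gas phase came out 6.0 kcal/mol too high.

As for the sequence of the two new bonds, the blind forecast that C7-O6 would change before O3-C8 along the path stays open: the calculation does not settle it.

What shape does the path have? The forecast that the path would run in two stages does not hold: the path runs in one stage.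

Beyond the saddle point, C7-O6 and O3-C8 are the bonds to read again. At 99% of the stretch of the path in which the bonds change the electronic energy at B3LYP-D3(BJ)/def2-SVP in the gas phase is 9.7 kcal/mol below the complex of the two partners, with O3-C8 at 1.49 Å (bond order 0.83), C7-O6 at 1.44 Å (0.88). The point at 99% of that stretch is not the path's end: its energy stands 4.1 kcal/mol above the minimum at the product end of the path. The calculation gives a reaction energy of -13.8 kcal/mol in electronic energy between the minima at the two ends of the path at B3LYP-D3(BJ)/def2-SVP in the gas phase.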